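The 2-furyl member: `C[Se@@:7](=[O:2])[C:4](C)(CCc1ccco1)[CH3:3]>>C[Se:7][OH:2].C[C:4](CCc1ccco1)=[CH2:3]`. The methoxymethyl member: `COCCC[C:4](C)([CH3:3])[Se@:7](C)=[O:2]>>COCCC[C:4](C)=[CH2:3].C[Se:7][OH:2]`. One class holds both reactions shown: taken from left to right as drawn, either one is a selenoxide syn elimination.

The single change between the two structures is the group at the end of the chain on C4: the 2-furyl member carries a 2-furyl ring there, and the methoxymethyl member a methoxymethyl group. On the left-hand side of each reaction stands one molecule, a selenoxide in which Se7 bears a methyl group, O2 and the tertiary carbon C4; C4 in turn bears a methyl group, the methyl carbon C3 with its hydrogen H3, and the chain. On the right-hand side stand two molecules: a selenium compound in which Se7 bears the methyl group and O2, with the former H3 now on O2; and an alkene that holds C3, C4 and the chain. In both members H3-O2 forms, H3-C3 breaks, C4-Se7 breaks, O2-Se7 drops to a single bond, and C3-C4 rises to a double bond. On both sides of each reaction two methylene carbons separate the changed group from C4.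

For both members the reaction energy is taken between the separate, relaxed molecules of the two sides, right-hand side less left-hand side; lower means further towards the negative; at 1.0 kcal/mol or less apart, two reaction energies are too close to call; only the kind of energy changes; level and medium stay B3LYP-D3(BJ)/def2-SVP and the gas phase; the same structures, optimised at B3LYP-D3(BJ)/def2-SVP, are used for both kinds of energy, and the harmonic frequencies come from that level; the conditions behind a free energy are an ideal gas at 1 atm for each molecule, and 298.15 K; one molecule ends as two in both reactions: translation and rotation are gained at the cost of vibration, a gain of entropy that the free energy counts and the electronic energy does not.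

The reaction energies in electronic energy are 4.3 kcal/mol (the 2-furyl member) and 5.8 kcal/mol (the methoxymethyl member); the difference comes to 1.5 kcal/mol, and the lower value belongs to the 2-furyl member.

The 2-furyl member has a reaction energy of -12.3 kcal/mol in free energy, the methoxymethyl member one of -12.1 kcal/mol, 0.2 kcal/mol from each other: no lower member is named.

Run the methoxymethyl member's reaction forwards and the 2-furyl member's backwards, on paper: the energy of that exchange is the methoxymethyl member's reaction energy less the 2-furyl member's.

Between electronic energy and free energy the shifts in reaction energy are -16.6 kcal/mol for the 2-furyl member, -17.9 kcal/mol for the methoxymethyl member; the difference was +1.5 kcal/mol and becomes +0.2 kcal/mol: a change of 1.3 kcal/mol.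

Within the class (67 counted pairs from 71 reactions), one reaction energy shifts by 15.4 kcal/mol and a pair's difference by 0.7 kcal/mol (median sizes); in eight pairs out of ten the difference changes by 1.5 kcal/mol at most; a lower member can be named in electronic energy in 49 pairs: in free energy the same member is lower in 42, the other in 1, and the call is too close in 6; this pair is one of the pairs counted for the class.

If a pair is a new one of this class, estimate the difference in free energy by the one in electronic energy; eight times out of ten the two lie within 1.5 kcal/mol; the lower member stays the lower in 42 of 49 pairs that can be ranked; single reaction energies are shifted at least twice as much, 15.4 kcal/mol against 0.7 kcal/mol in the median; the 1.5 kcal/mol reflects how the differences scatter, not how accurate the harmonic treatment is.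

The rule, applied to this pair, misses by 1.3 kcal/mol, within the 1.5 kcal/mol allowed; the 2-furyl member lies lower in electronic energy, while in free energy no lower member can be named.

How often such an estimate holds was counted on some computed cases of the class; for further cases it may hold less often.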